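`C[C-:1](C)/[NH+:5]=[CH:4]\O.[CH4:6]`

C1-C6, C4-H6 and C6-H6 are the bonds to settle in this reaction: `C[C-:1](C)/[NH+:5]=[CH:4]\O.[CH4:6]>>C[C:1](C)([NH:5][CH2:4]O)[CH3:6]`. In this step a carbon-carbon bond forms, a carbon-hydrogen bond forms, a carbon-hydrogen bond breaks and a carbon-nitrogen double bond becomes a single bond; the steps of its class, steps that start from two molecules, taken from a public data set and computed anew, all share this pattern of bonds between the same elements. Membership goes by the changing bonds and by which of them share an atom, not by what else the molecules bear; the largest member has 10 non-hydrogen atoms.

What are the two molecules? In the first, C1 carries two methyl groups and a formal negative charge. C1 is joined to N5, which carries one hydrogen and a formal positive charge. N5 is double-bonded to C4, and C4 carries one hydrogen and a hydroxyl group. The second molecule is methane, with C6 bearing H6 and three further hydrogens.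

Where do the two atoms of the methane bond end up? C6-H6 breaks, and its atoms go to different places on the first molecule. C6 arrives at C1 as a methyl group: C1-C6 forms at the carbon with the formal negative charge. H6 arrives at C4: C4-H6 forms at the carbon with the hydroxyl group. C1 and C4 are both neighbours of N5.

What is new in the product? The formal charges are gone. C1 now bears three methyl groups and N5, while C4 bears two hydrogens, the hydroxyl group and a single bond to N5.

On geometries from B3LYP-D3(BJ)/def2-SVP throughout: electronic energies in the gas phase, with barriers from the separated molecules. 33.9 kcal/mol at B3LYP/def2-SVP, 28.8 kcal/mol at B3LYP-D3(BJ)/def2-SVP: this step's barrier moves by -5.1 kcal/mol between the two. Over 78 steps of the class, computed alike, that change has a median of -5.6 kcal/mol; its middle eight tenths run from -7.5 kcal/mol to -4.2 kcal/mol: this step lies inside that span. What carries over to a next step computed alike is the barrier at B3LYP/def2-SVP plus the class's median, with an allowance of 1.9 kcal/mol, as an estimate of the barrier at B3LYP-D3(BJ)/def2-SVP: eight of ten or more of the counted steps lay inside. Left as it stands, this step's 33.9 kcal/mol at B3LYP/def2-SVP lies 5.1 kcal/mol from its barrier at B3LYP-D3(BJ)/def2-SVP; the sum with the median, 28.3 kcal/mol, is 0.5 kcal/mol off, within the allowance. The 78 steps counted include this step.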